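`C/[CH:7]=[CH:10]\N.O[CH:5](O)[CH3:6]`

I look at the two partners as drawn. One reactant is `C/[CH:7]=[CH:10]\N`: a double bond between C7 and C10, a methyl group on C7, an amino group on C10. The other reactant is `C[CH:5](O)[OH:9]`: C5 carries two hydroxyl groups, a methyl group and the hydrogen H5.

Both channels hand two hydrogens to the double bond. Both give `C[CH2:7][CH2:10]N`. In both, C5-H5 breaks and H5-C10 forms. In both, C10-C7 drops to a single bond. In both, the reacting atoms form a ring of six atoms at the transition state.

Now the fork. It lies in the second hydrogen.

Channel 1 takes H9 from the hydroxyl oxygen O9. O9-H9 breaks. H9-C7 forms. C5-O9 rises to a double bond. The other product is `CC(=O)O`.

Channel 2 takes H6 from the methyl carbon C6, relabelled as `O[CH:5](O)[CH3:6]`. C6-H6 breaks. H6-C7 forms. C5-C6 rises to a double bond. The other product is `C=C(O)O`.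

What would one expect from the structures alone? The forecaster reasoned that H5 would be hydridic and H9 protic in channel 1. It reasoned that the enamine should accept them in the matching sense, with the proton expected at C7 and the hydride expected at C10. The forecaster thought that the emerging carbonyl would stabilise that transition state. For channel 2 the forecaster argued that the methyl hydrogen would offer no protic partner, and that the doubly hydroxylated alkene left by the loss of the two hydrogens would be a poorer sink. The forecaster expected that channel 1 would have the lower barrier, by a wide margin.

I go to the saddle points. Channel 1 shows H5-C10 at 1.69 Å and H9-C7 at 1.21 Å and C5-H5 at 1.19 Å and O9-H9 at 1.46 Å at the transition state of channel 1. Channel 2 shows H5-C10 at 1.51 Å and H6-C7 at 1.23 Å and C5-H5 at 1.25 Å and C6-H6 at 1.63 Å at the transition state of channel 2.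

Before I ask how far each bond has come, I fix the terms: the bond orders are of Wiberg's kind, in the IAO basis and the charges are IAO charges, at B3LYP-D3(BJ)/def2-SVP on the data set's geometries. On the two hydrogens of channel 1: H9-C7 is further along than H5-C10 at the transition state of channel 1, and O9-H9 is further along than C5-H5 at the transition state of channel 1. On channel 2: at the transition state of channel 2, H6-C7 is further along than H5-C10, and at the transition state of channel 2, C6-H6 is further along than C5-H5. On position: the transition state is central in both channels.

Now I need energies. The convention: barriers are counted from the separate reactants, each as the data set optimised it on its own; unless something else is named they are given in electronic energy, in the gas phase, at B3LYP-D3/TZVP. The energies are the RGD1 data set's own, at B3LYP-D3/TZVP; the set assigned each saddle point to its reaction with a trained classifier and reports no path followed from any of them at a DFT level; bond orders and charges are ours, at B3LYP-D3(BJ)/def2-SVP on the data set's geometries.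

On which barrier lies where: the blind forecast that channel 1 would have the lower barrier holds: the barrier in electronic energy at B3LYP-D3/TZVP in the gas phase (above the separate reactants, each as the data set optimised it on its own) on channel 2, 52.4 kcal/mol, is higher than that on channel 1, 24.1 kcal/mol. The calculation gives the difference directly: the barrier in electronic energy at B3LYP-D3/TZVP in the gas phase (above the separate reactants, each as the data set optimised it on its own) of channel 2 lies 28.3 kcal/mol above that of channel 1. On the size of the gap: the blind forecast of 18.0 kcal/mol for the gap by which channel 1 would lie below the other, both barriers taken in electronic energy at B3LYP-D3/TZVP in the gas phase (above the separate reactants, each as the data set optimised it on its own), came out 10.3 kcal/mol too small. No winner is named among these channels: the data set holds further channels from this reactant that are not told here.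

Next the two product sides. The calculation finds that the reaction energy in electronic energy at B3LYP-D3/TZVP in the gas phase (between the molecules of the two sides, each as the data set optimised it on its own) on channel 1, -21.2 kcal/mol, is lower than that on channel 2, 8.5 kcal/mol.

Now I set the two saddle points side by side. I take the shared hydrogen H5. The calculation finds that H5-C10 at the transition state of channel 2, 1.51 Å, is shorter than that bond at the transition state of channel 1, 1.69 Å, and that C5-H5 at the transition state of channel 1, 1.19 Å, is shorter than that bond at the transition state of channel 2, 1.25 Å. Then the acceptor carbons. For C7, the charge on C7 at the transition state of channel 2, -0.24 e, is more positive than that at the transition state of channel 1, -0.28 e. For C10, the charge on C10 at the transition state of channel 2, -0.03 e, is more negative than that at the transition state of channel 1, 0.05 e.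

And the charge on C5?

In this pair the lower barrier in electronic energy at B3LYP-D3/TZVP in the gas phase goes with the more positive charge on C5 at the transition state.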